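A: The forecaster could see the reactant `C[C@@:4]([NH2:2])(O)[NH:7][OH:1]`, the product `CC(O)(O)NN`, the list of bonds that change, and the method to be used. It saw no energy, no distance and no geometry of the saddle point.

B: What do the drawings alone say?

A: C4 and N7 are bonded to each other and stay bonded. The amino nitrogen N2 sits on C4, the hydroxyl oxygen O1 sits on N7. In the product they have swapped places. C4-N2 breaks and N7-O1 breaks; N7-N2 forms and C4-O1 forms. The reacting atoms C4, N2, N7 and O1 make a ring of four atoms at the transition state.

B: And how did the reasoning go from there to a barrier?

A: The forecaster reasoned that both groups would have to migrate in one step through that small ring. It thought that no ionic or radical route would offer an easier way without a solvent. It expected the lone pairs of the two nitrogens and the oxygen to get in each other's way, and it expected the partial bonds to be long. The barrier should therefore lie above that of an ordinary polar step, in the forecaster's view.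

B: Where on the path did it put the saddle point?

A: The forecaster argued that the gain of a second carbon-oxygen bond and the loss of the weak nitrogen-oxygen bond should release energy. It reasoned that this would pull the transition state toward the reactant, but that a four-centre exchange should have its forming bonds roughly midway. Its guess was central. For the lengths, it expected both forming bonds to be stretched, and it expected N7-N2 to be the shorter of the two.

B: Then the geometry. What does N7-N2 look like at the saddle point?

A: The optimised structure has an N7-N2 distance of 2.00 Å at the transition state. The forecast of 1.90 Å for N7-N2 came out 0.10 Å too short, which counts as a hit.

B: And the bond from carbon to the arriving oxygen?

A: There the saddle point shows a C4-O1 distance of 2.08 Å. On that distance, the forecast of 1.95 Å for C4-O1 came out 0.13 Å too short, which counts as a hit.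

B: How far have the four bonds come?

A: A word on definitions: the bond orders are of Wiberg's kind, in the IAO basis and the charges are IAO charges, at B3LYP-D3(BJ)/def2-SVP. In the calculation, C4-N2 has covered 69% of the way to its product bond order at the transition state, and N7-O1 has covered 67% of the way to its product bond order. For the forming pair, N7-N2 has covered 44% of the way to its product bond order, and C4-O1 has covered 21% of the way to its product bond order. On average the four forming and breaking bonds stand at 50% of their change in bond order.

B: So, the position of the transition state?

A: The blind forecast that the transition state would be central holds: the transition state is central.

B: That leaves the height. By what convention?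

A: For the energies, unless something else is named, an energy here is an electronic energy at ωB97M-V/def2-TZVP on geometries from B3LYP-D3(BJ)/def2-SVP in the gas phase, and a barrier is counted from the minimum at the reactant end of the path. The climb comes out as a barrier of 86.2 kcal/mol in electronic energy above the minimum at the reactant end of the path at ωB97M-V/def2-TZVP//B3LYP-D3(BJ)/def2-SVP in the gas phase.

B: How does that compare?

A: As to the height, the blind forecast of 44.0 kcal/mol for the barrier in electronic energy above the minimum at the reactant end of the path at ωB97M-V/def2-TZVP//B3LYP-D3(BJ)/def2-SVP in the gas phase came out 42.2 kcal/mol too low.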